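`C1CC1/[CH:5]=[CH:9]/[CH:4]=[CH2:2].C[N:1]=[O:3]`

Two bonds have to be made in this step, C2-N1 and C5-O3, and none of the drawn bonds is broken outright. The diene `[CH2:2]=[CH:4]/[CH:9]=[CH:5]/C1CC1` offers its two termini: C2, a methylene end, and C5, the carbon that bears the cyclopropyl group. The partner `C[N:1]=[O:3]` offers both atoms of its nitrogen-oxygen double bond. As C2-N1 forms and C5-O3 forms, C2-C4 drops to a single bond, C9-C5 drops to a single bond, N1-O3 drops to a single bond, and C4-C9 rises to a double bond. The whole change is written `C1CC1/[CH:5]=[CH:9]/[CH:4]=[CH2:2].C[N:1]=[O:3]>>C[N:1]1[CH2:2][CH:4]=[CH:9][C@@H:5](C2CC2)[O:3]1`. The product `CN1CC=C[C@@H](C2CC2)O1` is a six-membered heterocycle with the methyl group on nitrogen and the cyclopropyl group on the carbon next to oxygen.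

At the saddle point the reacting atoms form a ring of six atoms, and the approach is endo. The saddle point and the minima on both sides were optimised at B3LYP-D3(BJ)/def2-SVP in the gas phase; each further level enters as a single point on those structures. What this case can show is limited to one saddle point and four levels. How high is the barrier at the level of the geometries? What does the change to each other level do to that number?

A convention comes before any energy: unless something else is named, an energy here is an electronic energy at B3LYP-D3(BJ)/def2-SVP in the gas phase, and a barrier is counted from the separated molecules. Within the same functional and with the other basis set, in electronic energy in the gas phase, the change from B3LYP-D3(BJ)/def2-SVP to B3LYP-D3(BJ)/def2-TZVP//B3LYP-D3(BJ)/def2-SVP raises the barrier, counted from the separated molecules, by 4.1 kcal/mol. For the next level, in electronic energy in the gas phase, the change from B3LYP-D3(BJ)/def2-SVP to M06-2X/6-31G(d)//B3LYP-D3(BJ)/def2-SVP raises the barrier, counted from the separated molecules, by 5.1 kcal/mol. For the remaining one, in electronic energy in the gas phase, the change from B3LYP-D3(BJ)/def2-SVP to ωB97X-D/def2-TZVP//B3LYP-D3(BJ)/def2-SVP raises the barrier, counted from the separated molecules, by 9.0 kcal/mol.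

The barriers themselves come in the same order of levels: keeping the structures of the saddle point and of the minima on both sides as B3LYP-D3(BJ)/def2-SVP gave them, the barrier in electronic energy above the separated molecules in the gas phase is 2.8 kcal/mol at B3LYP-D3(BJ)/def2-SVP, 6.8 kcal/mol at B3LYP-D3(BJ)/def2-TZVP, 7.8 kcal/mol at M06-2X/6-31G(d) and 11.7 kcal/mol at ωB97X-D/def2-TZVP.

The reaction energies are a separate matter. The calculation gives a -35.0 kcal/mol reaction energy in electronic energy between the separate, relaxed molecules of the two sides at B3LYP-D3(BJ)/def2-SVP in the gas phase. The second level yields a -27.2 kcal/mol reaction energy in electronic energy between the separate, relaxed molecules of the two sides at B3LYP-D3(BJ)/def2-TZVP//B3LYP-D3(BJ)/def2-SVP in the gas phase. The third returns a -40.9 kcal/mol reaction energy in electronic energy between the separate, relaxed molecules of the two sides at M06-2X/6-31G(d)//B3LYP-D3(BJ)/def2-SVP in the gas phase. With the fourth comes a -32.9 kcal/mol reaction energy in electronic energy between the separate, relaxed molecules of the two sides at ωB97X-D/def2-TZVP//B3LYP-D3(BJ)/def2-SVP in the gas phase.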